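`C[B:2](C)[O:6][CH:5]=[CH2:1].[CH2:3]=[O:7]`

The ring of six atoms in which the bonds change runs C1, C5, O6, B2, O7, C3 and back to C1. Which molecules supply those atoms? Here is the step as drawn: `C[B:2](C)[O:6][CH:5]=[CH2:1].[CH2:3]=[O:7]>>C[B:2](C)[O:7][CH2:3][CH2:1][CH:5]=[O:6]`. As drawn, from left to right, this step is an aldol addition of a boron enolate to an aldehyde over a ring of six in which boron passes from the enolate's oxygen to the aldehyde's. On the left you have two molecules. The enolate is `[CH2:1]=[CH:5][O:6][B:2](C)C`: C1 is a methylene end, C5 bears one hydrogen, and B2, bound to O6, carries two methyl groups. The aldehyde is `[CH2:3]=[O:7]`, formaldehyde, with two hydrogens on C3. What do you find on the right? One molecule, `C[B:2](C)[O:7][CH2:3][CH2:1][CH:5]=[O:6]`, an open chain with B2 on O7 and an aldehyde group at the other end, made of C5 and O6. Which bonds are new? C1-C3 forms, joining the two carbon skeletons, and B2-O7 forms. Which bond is gone? O6-B2 breaks. What becomes of the double bonds? C1-C5 drops to a single bond, O7-C3 drops to a single bond, and C5-O6 rises to a double bond. Both reaction energies are differences between the separate, relaxed molecules of the two sides, product side less reactant side; energies, geometries and harmonic frequencies alike come from B3LYP-D3(BJ)/def2-SVP, gas phase; the class is one in which two molecules become one. For this step the calculation gives a reaction energy of -33.5 kcal/mol in electronic energy and of -29.1 kcal/mol with zero-point energy: its correction is +4.4 kcal/mol. Zero-point energy is what vibrations hold even at absolute zero; where two molecules join, part of their translation and rotation turns into new vibrations, which add to the product side's zero-point energy. Over all 22,029 computed steps in which two molecules become one, whatever their class, none larger than 28 non-hydrogen atoms, the middle one of the corrections is +4.5 kcal/mol; four in five stay between +3.4 kcal/mol and +5.6 kcal/mol; for a similar step of a class not counted here: add 4.5 kcal/mol to its electronic reaction energy; margin 1.1 kcal/mol. That margin comes from the classes counted, most of them cycloadditions, and holds less often outside them. Narrowed to this class (54 counted steps) the median correction is +4.2 kcal/mol and four in five fall between +3.5 kcal/mol and +4.8 kcal/mol; the step told here stands inside that range. To estimate the reaction energy with zero-point energy of a further step of this class, add 4.2 kcal/mol to its electronic reaction energy and allow 0.7 kcal/mol, that range's farthest reach from its median; both margins are on the correction between the two kinds of energy, neither on the level's own error. Worked on this step, the rule by the count of molecules gives -29.0 kcal/mol; computed: -29.1 kcal/mol; 0.1 kcal/mol apart, inside the count's margin of 1.1 kcal/mol. The class's rule, worked likewise: -33.5 kcal/mol plus 4.2 kcal/mol gives -29.3 kcal/mol, 0.2 kcal/mol from the computed -29.1 kcal/mol, inside the class's margin of 0.7 kcal/mol; of the two the rule by the count of molecules lands nearer.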